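How high is the barrier of this step, and what margin do I keep for a further step of the same sort?

Start with the drawing: `C=[C:8]1O[CH:1]=[C:2](C)[O:4]1>>C=[C:8]1O[CH:1]1[C:2](C)=[O:4]`. The groups at the reacting atoms can be read straight off it: C8 carries an exocyclic methylene group, C2 a methyl group and C1 a single hydrogen, while O4 has only its two ring bonds. The steps of one class all share one pattern of changing bonds between the same elements; in this step a carbon-carbon bond forms, a carbon-oxygen bond breaks, a carbon-oxygen single bond becomes a double bond and a carbon-carbon double bond becomes a single bond; the members are steps that start from one molecule, taken from a public data set and computed anew. Of a structure only the changing bonds, and which of them have an atom in common, decide on membership; 10 non-hydrogen atoms is the largest member's size.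

Now the step itself. The reactant `C=[C:8]1O[CH:1]=[C:2](C)[O:4]1` is a five-membered ring of C8, O4, C2, C1 and an unlabelled oxygen that links C1 to C8. C8 stands between the two ring oxygens, and C1 and C2 share the ring's carbon-carbon double bond. In the step, C8-O4 breaks and C8-C1 forms. C2-O4 rises to a double bond and C2-C1 drops to a single bond. At the saddle point the reacting atoms C8, C1, C2 and O4 form a ring of four atoms. The product `C=[C:8]1O[CH:1]1[C:2](C)=[O:4]` holds a new three-membered ring of C8, C1 and the unlabelled oxygen. C1 now bears an acetyl group, whose carbonyl carbon is C2 and whose carbonyl oxygen is O4.

In this class one molecule passes through the saddle point; its barriers here are measured from the minimum at the reactant end of the path, at B3LYP-D3(BJ)/def2-SVP, on that level's own geometries and harmonic frequencies, the gas ideal at 1 atm, 298.15 K. To the electronic barrier are added the changes in zero-point energy and thermal enthalpy and the entropy term, which is minus the temperature times the change in entropy. For this step the calculation gives 70.8 kcal/mol in electronic energy and 66.4 kcal/mol in free energy: its correction is -4.4 kcal/mol. -1.5 kcal/mol is the entropy term by itself: translation and nearly all rotation of the single molecule carry through to the saddle point unchanged. 79 steps of the class are counted: their median correction is -1.8 kcal/mol, and four of five run from -3.5 kcal/mol to -0.3 kcal/mol; this step's correction lies under that range. An estimate for a further step of the class: its electronic barrier with 1.8 kcal/mol taken off, give or take 1.7 kcal/mol; at least four counted steps in five bear that out. What the median correction gives here, 69.0 kcal/mol, misses the computed 66.4 kcal/mol by 2.6 kcal/mol: outside the margin.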